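The bonds to be made and broken are read from the labelled atoms of the reaction `CC(=O)c1c[n:3][c:5]([N:4]=[N+:8]=[N-:7])cn1>>CC(=O)c1c[n:3]2[c:5](cn1)[n:4][n:8][n:7]2`. As drawn, from left to right, this step is an azide-tetrazole ring closure. One bond has to be made, N3-N7, and none has to be broken. On the left stands a six-membered ring of four carbons and two nitrogens, the two nitrogens facing each other across the ring, with N3 as one of them. One ring carbon bears an acetyl group; the ring carbon across from it, C5, bears the azide chain of N4, N8 and N7. C5 is joined to N3 and N4 and carries no hydrogen. Within the chain, N4 is double-bonded to N8 and N8 to N7, with a formal plus charge on N8 and a formal minus charge on N7, the open end of the chain. N3 has two neighbours and no hydrogen. On the right, a five-membered ring of C5, N4, N8, N7 and N3, one carbon and four nitrogens, is fused to the six-membered ring and shares the atoms N3 and C5 with it. N3 has three neighbours there, and the drawing has no formal charges. C5-N4, drawn single on the left, gains double-bond character in the new ring. A reaction energy is the difference between the reactant and the product, each at its lowest located minimum; both levels are run on one set of geometries, from B3LYP-D3(BJ)/def2-SVP; the comparison is of electronic energies in the gas phase. This step's reaction energy reads 3.6 kcal/mol at B3LYP-D3(BJ)/def2-SVP and -2.5 kcal/mol at ωB97M-V/def2-TZVP, a shift of -6.1 kcal/mol; so the reaction energy changes sign with the level. In this class, with 401 steps counted, the shift has a median of -5.7 kcal/mol, eight of ten from -6.2 kcal/mol to -5.1 kcal/mol; this step, one of those counted, lies inside that span. For a further step of this class, take 5.7 kcal/mol off its reaction energy at B3LYP-D3(BJ)/def2-SVP to estimate the one at ωB97M-V/def2-TZVP, allowing 0.6 kcal/mol, that span's farthest reach from its median; the margin is on the shift between the two levels alone, not on how accurate either level is. This step by the rule: 3.6 kcal/mol less 5.7 kcal/mol comes to -2.1 kcal/mol; the calculation at ωB97M-V/def2-TZVP has -2.5 kcal/mol; the difference, 0.4 kcal/mol, is inside the margin.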